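`C=N[CH:2]([N:8]=C)[O:4][CH:10]=O>>C=N[CH:2]=[O:4].C=[N:8][CH:10]=O` is the first reaction. In its reactant `C=N[CH:2]([N:8]=C)[O:4][CH:10]=O`, C2 is a saturated carbon that carries one hydrogen and three heteroatom substituents: two imine nitrogens, each doubly bonded to a terminal methylene group, and the oxygen O4. N8 is one of these two imine nitrogens; the other bears no label and keeps all its bonds. O4 is the singly bonded oxygen of a formate ester and bridges C2 and C10. C10 is the formyl carbon, with one hydrogen and a carbonyl oxygen that is drawn doubly bonded to it on either side of the arrow. The molecule is a formate ester whose alkyl carbon holds two methyleneimino groups. The four labelled atoms make a chain that runs from N8 through C2 and O4 to C10. C10-N8 forms and joins the ends of this chain, which gives a ring of four reacting atoms at the transition state. O4-C10 breaks, C2-N8 breaks, and C2-O4 rises to a double bond. The formyl group has then moved from O4 to N8, and C2 has become a carbonyl carbon with O4 as its oxygen. The products are `C=N[CH:2]=[O:4]` and `C=[N:8][CH:10]=O`. Without labels the two have one and the same constitution, `C=NC=O`: a formyl group on the nitrogen of a methylene imine. In one of them the formyl carbon is C2, the formerly saturated centre, bound to the unlabelled nitrogen. In the other it is C10, carried over with its hydrogen and its carbonyl oxygen and now bound to N8.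

`C/[CH:6]=[C:1](\C)[N:3]=[N+:7]=[N-:11]>>C[CH:6]1[N:11]=[N:7][N:3]=[C:1]1C` is the second reaction. Its reactant `C/[CH:6]=[C:1](\C)[N:3]=[N+:7]=[N-:11]` is an alkenyl azide. C1 and C6 are the two carbons of the carbon-carbon double bond. C1 bears a methyl group and the azide nitrogen N3, while C6 bears a methyl group and one hydrogen. N3, N7 and N11 make up the azide chain: N3 is attached to C1, N7 is the central nitrogen with the formal positive charge, and N11 is the terminal nitrogen with the formal negative charge. The five labelled atoms make an open chain from C6 through C1, N3 and N7 to N11. C6-N11 forms and joins the ends of this chain. C6-C1 drops to a single bond, C1-N3 rises to a double bond, and N7-N3 drops to a single bond. N7 and N11 are drawn doubly bonded on either side of the arrow. The product `C[CH:6]1[N:11]=[N:7][N:3]=[C:1]1C` is a five-membered ring of two carbons and three nitrogens and carries no formal charge. In it C6 is a saturated ring carbon that still holds its hydrogen and its methyl group, and C1 is an imine carbon that still holds its methyl group. Every pair of atoms bonded in the reactant is still bonded in the product.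

Read side by side, the drawings share several features. Each reaction starts from a neutral open-chain molecule with multiple bonds to nitrogen, each makes one new carbon-nitrogen bond, and in each the changing bonds close a ring at the transition state, of four atoms in the first reaction and of five in the second. The drawings also differ in several respects. Oxygen takes part in the first reaction and is absent from the second. Formal charges and methyl groups appear in the second reactant alone. The ring of the second reaction is kept in its product, whereas two of the four ring bonds of the first reaction are the ones that break. On the count of molecules and the part of hydrogen, the first reaction's one reactant molecule ends as two molecules, the second reaction's stays one; in neither is a hydrogen among the atoms whose bonds form or break.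

All barriers here stand at ωB97M-V/def2-TZVP on geometries from B3LYP-D3(BJ)/def2-SVP in the gas phase; each barrier is counted from the minimum at the reactant end of the path. Temperature 298.15 K; zero-point and thermal terms from a frequency calculation at B3LYP-D3(BJ)/def2-SVP. The first reaction's barrier in kcal/mol: electronic energy 35.4; with zero-point energy 34.6; enthalpy 34.0; free energy (harmonic, 1 atm) 35.7; free energy (low modes after Grimme, 1 M) 35.5. The second reaction's barrier in kcal/mol: electronic energy 32.0; with zero-point energy 30.6; enthalpy 30.1; free energy (harmonic, 1 atm) 31.3; free energy (low modes after Grimme, 1 M) 31.3. A move of the standard state from 1 atm to 1 M changes neither free-energy barrier: one species goes in and one saddle point comes out in each reaction. What is left of the last step once the standard state is set aside, about -0.2 in the first reaction and about -0.1 kcal/mol in the second, is the low modes' treatment after Grimme.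

For the azide ring closure and the formyl transfer, zero-point energy shifts the second reaction's barrier by -1.4 and the first reaction's by -0.8 kcal/mol; 0.6 kcal/mol lies between the two steps, and the lower one is the second reaction's. Every hydrogen of either reactant sits on carbon, and above 2,500 cm-1 the first reaction has six modes in the reactant and six at the saddle point, the second seven and seven; in both the first count equals the number of bonds to hydrogen atoms. For the formyl transfer and the azide ring closure split by frequency, the modes above 2,500 cm-1 move the first reaction's barrier by +0.2 and the second's by 0.0 kcal/mol, about the same; all other modes together move them by -1.0 and -1.4 kcal/mol. Against the run of pairs of this kind, of which 62 in 100 show it, the reaction whose molecule ends as more does not have the lower zero-point step. Where does the formyl transfer stand among reactions of its own kind? Among the 518 reactions in which one molecule ends as more, with no hydrogen among the atoms whose bonds form or break, whose changing bonds close a ring of four, the zero-point step has a median of -2.6 and its first and last tenth at -3.6 and -1.6 kcal/mol: the first reaction's, -0.8 kcal/mol, lies above the last. For the azide ring closure, among the 103 reactions in which one molecule stays one, with no hydrogen among the atoms whose bonds form or break, whose changing bonds close a ring of five, the zero-point step has a median of -1.4 and its first and last tenth at -2.7 and -0.1 kcal/mol: the second reaction's, -1.4 kcal/mol, lies between these two tenths. Between the formyl transfer and the azide ring closure, counted as the first reaction's barrier less the second's, the gap is +3.4 kcal/mol in electronic energy and +4.2 kcal/mol in free energy (low modes after Grimme, 1 M): it has moved by no more than 1.0 kcal/mol.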